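The ring of atoms in which the bonds change belongs to the reaction `C[N:5]1C[CH:7]1C.O=[C:8]=[O:2]>>C[N:5]1C[CH:7](C)[O:2][C:8]1=O`: at the saddle point it holds four atoms, N5, C8, O2 and C7. The steps classed with this one are steps that start from two molecules, taken from a public data set and computed anew; they share one pattern of bonds with it: a carbon-nitrogen bond forms, a carbon-oxygen bond forms, a carbon-nitrogen bond breaks and a carbon-oxygen double bond becomes a single bond. In the steps of one class the same bonds change and the same ones share an atom; the members have at most 10 non-hydrogen atoms. One reactant, `C[CH:7]1C[N:5]1C`, is an aziridine, a three-membered ring made of N5, C7 and a methylene carbon. N5 carries a methyl group in addition to its two ring bonds, and C7 carries a methyl group and a hydrogen. The other reactant, `O=[C:8]=[O:2]`, is carbon dioxide, whose central carbon C8 is doubly bonded to O2 and to an unlabelled oxygen. In this step N5-C8 forms, which joins the ring nitrogen to the carbon of carbon dioxide. C7-O2 forms as well, which joins the methyl-bearing ring carbon to one oxygen of the same molecule. Of the two carbon-nitrogen ring bonds of the aziridine, the one lost is C7-N5, at the ring carbon with the methyl group. C8-O2 drops to a single bond. The product, `C[CH:7]1C[N:5](C)[C:8](=O)[O:2]1`, has a new five-membered ring, that of a cyclic carbamate, in which N5 and C7 are linked through the methylene carbon on one side and through C8 and O2 on the other. C8 now bears N5, O2 and a carbonyl oxygen, and C7 bears O2 in place of N5. Both barriers count from the separated molecules, at B3LYP-D3(BJ)/def2-SVP, with geometries and harmonic frequencies of that level, as ideal gases at 298.15 K and 1 atm each; in this class two molecules meet at the saddle point. To the electronic barrier are added the changes in zero-point energy and thermal enthalpy and the entropy term, which is minus the temperature times the change in entropy. The electronic barrier of this step, 40.5 kcal/mol, becomes 51.2 kcal/mol in free energy: the correction amounts to +10.7 kcal/mol. +11.0 kcal/mol is the entropy term by itself: where two molecules moved and turned freely, one unit does so at the saddle point, and the rest has become vibration. 120 steps counted for the class: a median correction of +14.0 kcal/mol, four in five between +11.8 kcal/mol and +15.4 kcal/mol; this step's correction lies under that range. For a further step of the class: its electronic barrier plus 14.0 kcal/mol, margin 2.2 kcal/mol: enough in at least four of five counted steps. Checked on this step itself: 54.5 kcal/mol from the rule, 51.2 kcal/mol from the calculation, a distance of 3.3 kcal/mol, outside the margin. This step's electronic barrier is better taken from ωB97M-V/def2-TZVP, which on the same geometries gives 47.9 kcal/mol.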